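The alkene `C[C:8](C#N)=[C:3](N)N` carries two amino groups on C3, and a methyl group and a cyano group on C8. Its partner is dinitrogen, `[N:7]#[N:5]`, with nothing on either nitrogen. The product `C[C:8]1(C#N)[N:5]=[N:7][C:3]1(N)N` is a ring of four atoms as drawn.

Which bonds must change? C3-N7 forms and C8-N5 forms. C3-C8 drops to a single bond. The triple bond of dinitrogen ends as a double bond in the drawn product.

What would one expect from these structures alone? The forecaster reasoned that the amino groups on C3 push electron density through the double bond toward C8, and that the cyano group helps C8 to carry it. C8 should then be the nucleophilic end, and C3 was thought to become a cation supported by its two amino groups. From this the forecaster concluded that C8 would reach N5 at the outset, and that N7 would afterwards swing back onto C3 to close the ring. It pictured the path as running in two stages through a region of separated charges. The forecaster judged dinitrogen a very unwilling partner with a very strong bond, so the crest was expected to come late. The barrier should therefore be very large, though the forecaster thought that the push and pull of the substituents would temper it.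

Two conventions come before the numbers. Throughout, energies are given in electronic energy at B3LYP-D3(BJ)/def2-SVP in the gas phase, unless something else is named, and a barrier is counted from the complex of the two partners. Also, by bond order is meant the Wiberg bond order in the IAO basis.

Where do the four reacting atoms stand at the reactant end of the stretch? In the calculation, 2% into the stretch of the path in which the bonds change, the electronic energy at B3LYP-D3(BJ)/def2-SVP in the gas phase stands at 40.8 kcal/mol above the complex of the two partners; C3-N7 is 2.31 Å long (bond order 0.01), C8-N5 is 2.16 Å long (0.09).

The next thing to look at is the top of the path, and how high it lies. The calculation finds a barrier of 87.3 kcal/mol in electronic energy above the complex of the two partners at B3LYP-D3(BJ)/def2-SVP in the gas phase. On the same geometry, the second level yields a barrier of 93.7 kcal/mol in electronic energy above the complex of the two partners at ωB97M-V/def2-TZVP//B3LYP-D3(BJ)/def2-SVP in the gas phase. As for the height, the blind forecast of 52.0 kcal/mol for the barrier in electronic energy above the complex of the two partners at B3LYP-D3(BJ)/def2-SVP in the gas phase came out 35.3 kcal/mol too low.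

Where along the stretch does this top lie? By the computed path, the transition state comes at 53% of the stretch of the path in which the bonds change. The blind forecast that the transition state would be late does not hold: judged by how far the bond changes have come, the transition state is central.

Do the two new bonds change one after the other? For the bond at the amino-bearing carbon, C3-N7 is half changed at 54% of the stretch of the path in which the bonds change. For the bond at the cyano-bearing carbon, C8-N5 is half changed at 44% of that stretch. Now the sequence: the blind forecast that C8-N5 would change before C3-N7 along the path has the numbers leaning in its favour: they put C8-N5 ahead, though not by enough on every measure for a firm call.

How many stages does the path have? On the shape of the path, the forecast that the path would run in two stages does not hold: the path runs in one stage.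

What remains is the product end, where the two new bonds and the energy of the closing ring are worth a look. There, 94% into the stretch of the path in which the bonds change, the electronic energy at B3LYP-D3(BJ)/def2-SVP in the gas phase stands at 74.5 kcal/mol above the complex of the two partners; C3-N7 is 1.60 Å long (bond order 0.82), C8-N5 is 1.62 Å long (0.89).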